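The groups on the reacting atoms can be read straight from the drawing `[CH:3]#[N+:2][CH2-:8].CO[C:5](C)=[CH2:1]>>CO[C@@:5]1(C)[CH:3]=[N:2][CH2:8][CH2:1]1`: C3 carries one hydrogen, C8 two hydrogens, C1 two hydrogens, and C5 a methoxy group and a methyl group.

The step drawn here, read from left to right, is a 1,3-dipolar cycloaddition of a nitrile ylide to an alkene.

The nitrile ylide `[CH:3]#[N+:2][CH2-:8]` is a chain of three heavy atoms with N2 at its centre. N2 is triply bonded to C3 and singly bonded to C8; it bears the formal positive charge, and C8 bears the formal negative charge. C3 and C8 are the two ends of the chain, and beyond its link to N2 each carries hydrogen alone. N2 carries no substituent beyond these two carbons.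

The alkene `CO[C:5](C)=[CH2:1]` has its double bond between C5 and C1. C1 is a terminal methylene with no other group on it. C5 is the substituted end: the methoxy group is attached to it through oxygen, and the methyl group sits beside that on the same carbon.

Two bonds form in the same step, C3-C5 and C8-C1. Each joins an end of the three-atom chain to an end of the double bond. The pairing as drawn puts the hydrogen-bearing C3 on the substituted C5, and the methylene C8 on the terminal C1. C5-C1 drops to a single bond. No atom leaves either molecule, and no hydrogen changes its place.

The product `CO[C@@:5]1(C)[CH:3]=[N:2][CH2:8][CH2:1]1` is a five-membered ring of C5, C3, N2, C8 and C1, with no formal charges and a carbon-nitrogen double bond at C3 and N2. C5 is now a quaternary stereocentre bearing the methoxy and methyl groups, drawn in one configuration; C3 bears its hydrogen, and C8 and C1 are ring methylenes.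

B3LYP-D3(BJ)/def2-SVP, gas phase, for energies, geometries and harmonic frequencies alike; in this class two molecules meet at the saddle point, and both barriers count from the separated molecules. Vibrations keep half a quantum each even at absolute zero: the zero-point energy; its change on the way to the saddle point goes into the barrier. A correction of +1.3 kcal/mol leads from 10.7 kcal/mol in electronic energy to 12.0 kcal/mol with zero-point energy. 104 reactions of the class are counted: their median correction is +1.4 kcal/mol, and four of five run from +1.0 kcal/mol to +1.6 kcal/mol. A margin of 0.4 kcal/mol around the electronic barrier plus 1.4 kcal/mol took in at least four in five of these reactions: keep it for a further reaction. Here: 12.1 kcal/mol by the sum, 12.0 kcal/mol by the calculation: 0.1 kcal/mol apart, inside the margin.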